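`COC(=O)C[C:6](=[CH2:4])[CH2:8][S@@:1](C)=[O:3]>>COC(=O)C[C:6]([CH2:4][O:3][S:1]C)=[CH2:8]`

`C[S@:1]([CH2:8][C:6](C=O)=[CH2:4])=[O:3]>>C[S:1][O:3][CH2:4][C:6](C=O)=[CH2:8]`

Each of the two reactions drawn here, read from left to right, is a [2,3]-sigmatropic rearrangement of an allylic sulfoxide or selenoxide (the Mislow-Evans type).

The single change between the two structures is the group on C6: a (methoxycarbonyl)methyl group in the (methoxycarbonyl)methyl member, a formyl group in the formyl member. In the (methoxycarbonyl)methyl member, a methylene carbon bearing a methyl ester links the group to C6; in the formyl member, the aldehyde carbon is bonded directly to C6. Each reactant is a sulfoxide whose sulfur, S1, carries the oxygen O3, a methyl group and the methylene carbon C8. C8 is joined to C6, and C6 is double-bonded to the terminal methylene carbon C4. In both reactions, C4-O3 forms and C8-S1 breaks. C6-C8 rises to a double bond, while C4-C6 and S1-O3 each drop to a single bond. At the transition state, the reacting atoms S1, O3, C4, C6 and C8 form a ring of five atoms. The varied group sits on C6, an atom of that ring which neither forms nor breaks a bond, next to both C4 and C8. The products are sulfenate esters: S1 keeps its methyl group and its bond to O3, O3 is bonded to C4, and C8 is a terminal methylene carbon on C6.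

No lower barrier is named where the two lie within 1.0 kcal/mol; either member's barrier starts from the reactant at its lowest located minimum; every barrier below is computed at B3LYP-D3(BJ)/def2-SVP in the gas phase; each structure is optimised at B3LYP-D3(BJ)/def2-SVP, and the harmonic frequencies are computed on it at the same level; the free energies are for 298.15 K, each molecule taken as an ideal gas at 1 atm.

In electronic energy one finds a barrier of 15.8 kcal/mol for the (methoxycarbonyl)methyl member and of 13.2 kcal/mol for the formyl member: the formyl member has the lower barrier, by 2.6 kcal/mol.

In free energy the calculation gives 16.2 kcal/mol for the (methoxycarbonyl)methyl member and 12.9 kcal/mol for the formyl member; the formyl member's is the lower by 3.3 kcal/mol.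

Between electronic energy and free energy the two barriers move by +0.4 kcal/mol (the (methoxycarbonyl)methyl member) and -0.3 kcal/mol (the formyl member); taken as the formyl member's barrier less the (methoxycarbonyl)methyl member's, the gap is -2.6 kcal/mol in electronic energy and -3.3 kcal/mol in free energy, a move of 0.7 kcal/mol.

Across 155 counted pairs of 130 reactions in this class, 0.3 kcal/mol is the median size of a barrier's move and 0.4 kcal/mol that of a gap's; eight of ten gaps move by 1.0 kcal/mol or less; where the gap is called in electronic energy, in 99 pairs, the order holds in free energy in 86, turns in none and is too close to call in 13; this pair is among those counted.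

As for a further pair of this class, the gap in electronic energy carries over to free energy as it is, within 1.0 kcal/mol in eight cases of ten; a barrier by itself moves by 0.3 kcal/mol in the median, no further than a gap (0.4 kcal/mol); none of these numbers says how accurate the harmonic treatment is.

With 0.7 kcal/mol, the move of this pair's gap lies within the allowance of 1.0 kcal/mol; and the order stands: the lower barrier is the formyl member's in electronic energy and in free energy.

How often such an estimate holds was counted on some computed cases of the class; for further cases it may hold less often.

Oxidised sulfur needs a larger basis than def2-SVP. Outside that comparison, on the same geometries, the more reliable ωB97M-V/def2-TZVP gives electronic barriers of 29.9 kcal/mol for the (methoxycarbonyl)methyl member and 24.2 kcal/mol for the formyl member.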